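`Brc1ccc[n:4]c1.C[C:6](=[O:3])[O:8][OH:9]`

Which bonds have to be made and broken among N4, O9, O8, H9 and O3 in this reaction: `Brc1ccc[n:4]c1.C[C:6](=[O:3])[O:8][OH:9]>>Brc1ccc[n+:4]([O-:9])c1.C[C:6]([OH:3])=[O:8]`? As drawn, from left to right, this step is an oxidation of a pyridine at nitrogen to its N-oxide by a peracid. Start with the molecules. On the left stands `Brc1ccc[n:4]c1`, a six-membered ring with one nitrogen, N4, and a bromine on a ring carbon, with one ring carbon between that carbon and N4. Beside it stands `C[C:6](=[O:3])[O:8][OH:9]`, peracetic acid: C6 carries a methyl group and a double bond to O3, and the chain runs on from C6 through O8 and O9 to H9. Where does O9 go? O9 passes from O8 to N4: O9-O8 breaks and N4-O9 forms. And H9? H9 passes from O9 to O3: O9-H9 breaks and H9-O3 forms. At C6, O8-C6 rises to a double bond and C6-O3 drops to a single bond. What do you have on the right? You have `[O-:9][n+:4]1cccc(Br)c1`, with a positive charge on N4 and a negative charge on O9, and `C[C:6](=[O:8])[OH:3]`, acetic acid, in which the former H9 sits on O3. The zero of every barrier is the separated molecules; the structures are the gas-phase ones throughout, and a solvent model is laid on them in single-point calculations; the level is B3LYP-D3(BJ)/def2-SVP throughout, and the kind of energy is electronic. In the gas phase this step's barrier is 14.4 kcal/mol; in a conductor-like polarizable continuum model of acetonitrile it is 9.4 kcal/mol: the change of medium shifts the barrier by -5.0 kcal/mol. Across the 56 steps counted in this class, a median shift of -4.6 kcal/mol is found, and a span of -5.3 kcal/mol to -3.6 kcal/mol for eight of ten; this step, itself counted, lies within that span. For a further step that belongs to this class, its barrier in the gas phase less 4.6 kcal/mol stands for the one in the conductor-like model of acetonitrile, in most cases within 1.0 kcal/mol (so far does the span reach from its median); the margin is on the shift alone, not on how true the continuum model is. Worked through for this step, 14.4 kcal/mol less 4.6 kcal/mol equals 9.8 kcal/mol, and the calculation in the conductor-like model of acetonitrile has 9.4 kcal/mol; the two lie 0.4 kcal/mol apart, inside the margin; had nothing been taken off, 5.0 kcal/mol would lie between the two.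

How often such an estimate holds was counted on some computed cases of the class; for further cases it may hold less often.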